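`CO[C:5]1=[CH:4][CH:8]=[CH:3]C1.O=C[C:9](F)=[CH2:6]`

Six atoms make up the ring in which the bonds change at the transition state: C5, C4, C8, C3, C9 and C6. Four of them belong to the diene, in the methoxy member `CO[C:5]1=[CH:4][CH:8]=[CH:3]C1`, and two belong to `[CH2:6]=[C:9](F)C=O`, the partner common to all four members. C5-C6 and C3-C9 are the two new bonds, and no bond breaks. C4-C8 rises to a double bond, while C5-C4, C8-C3 and C6-C9 each drop to a single bond. With its labels, the change in the methoxy member is `CO[C:5]1=[CH:4][CH:8]=[CH:3]C1.O=C[C:9](F)=[CH2:6]>>CO[C@@:5]12C[C@@H:3]([CH:8]=[CH:4]1)[C@@:9](F)(C=O)[CH2:6]2`.

What differs from member to member, and how close does it sit to the reacting atoms? Only the group on C5 differs. Beside the methoxy diene stand the chloro diene `Cl[C:5]1=[CH:4][CH:8]=[CH:3]C1`, the methyl diene `C[C:5]1=[CH:4][CH:8]=[CH:3]C1` and the ethyl diene `CC[C:5]1=[CH:4][CH:8]=[CH:3]C1`. Each diene is drawn as a five-membered ring, closed by a methylene carbon between C3 and C5. The group stands directly on C5, and C5 takes up the new bond to C6, the methylene end of the partner. C3, at the other end of the diene, carries a hydrogen in all four members and takes up the new bond to C9, which bears fluorine and the formyl group. Seen from C5, the members fall into groups by the attached atom: methyl and ethyl are bound through carbon, methoxy through oxygen and chloro through chlorine.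

How high is the climb to the transition state for these groups? What follows is electronic energy at ωB97M-V/def2-TZVP on geometries from B3LYP-D3(BJ)/def2-SVP in the gas phase wherever nothing else is named, with each barrier counted from the separated molecules. Each member's transition state is the endo one; the exo paths are not compared here. For the two members bound through carbon, the barrier in electronic energy above the separated molecules at ωB97M-V/def2-TZVP//B3LYP-D3(BJ)/def2-SVP in the gas phase for the methyl member, 12.8 kcal/mol, and that for the ethyl member, 12.8 kcal/mol, are about the same. For the pair bound through oxygen and chlorine, the barrier in electronic energy above the separated molecules at ωB97M-V/def2-TZVP//B3LYP-D3(BJ)/def2-SVP in the gas phase for the methoxy member, 13.9 kcal/mol, and that for the chloro member, 13.7 kcal/mol, are about the same. The four members span a range of 1.1 kcal/mol between the lowest and the highest value of the barrier in electronic energy above the separated molecules at ωB97M-V/def2-TZVP//B3LYP-D3(BJ)/def2-SVP in the gas phase in the series.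

Which other quantity changes from member to member along with the barrier? Each product is a bridged bicycle with C5 and C3 as its bridgeheads, and the energy of forming it is the obvious quantity to set beside the climb. In rising order of the reaction energy in electronic energy between the separate, relaxed molecules of the two sides at ωB97M-V/def2-TZVP//B3LYP-D3(BJ)/def2-SVP in the gas phase: the chloro member, -32.9 kcal/mol, and the ethyl member, -31.9 kcal/mol, and the methyl member, -31.9 kcal/mol, about the same; the methoxy member, -28.9 kcal/mol.

What does the group do to the charge on the atom that bears it? By bond order is meant the Wiberg bond order in the IAO basis, by charge the IAO charge, at B3LYP-D3(BJ)/def2-SVP. For C5, the atom in question, in rising order of the charge on C5 at the transition state: the chloro member, 0.02 e; the ethyl member, 0.05 e, and the methyl member, 0.06 e, about the same; the methoxy member, 0.23 e.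

And the atom that C5 is bonding to? On C6 the calculation places -0.31 e on C6 at the transition state of the methoxy member and -0.28 e on C6 at the transition state of the chloro member. Alongside these stand -0.29 e on C6 at the transition state of the methyl member and -0.29 e on C6 at the transition state of the ethyl member.

What of the other new bond, between C3 and C9, further from the group? The computed charges include -0.14 e on C3 at the transition state of the methoxy member and 0.22 e on C9. For comparison there are -0.12 e on C3 at the transition state of the methyl member and 0.21 e on C9.

How close have the atoms of the new bond on C5 come? The optimised structures have a C5-C6 distance of 2.05 Å at the transition state of the methoxy member and a C5-C6 distance of 2.06 Å at the transition state of the chloro member. Next to them come a C5-C6 distance of 2.06 Å at the transition state of the methyl member and a C5-C6 distance of 2.05 Å at the transition state of the ethyl member.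

Where on the path does the saddle point lie? The transition state is early in all four members.

How far has each of the two new bonds come there? C5-C6 stands at 48% of its change in bond order at the transition state of the methoxy member, and C3-C9 stands at 30% of its change in bond order. For the chloro diene, C5-C6 stands at 48% of its change in bond order at the transition state of the chloro member, and C3-C9 stands at 26% of its change in bond order. At the transition state of the chloro member, C5-C6 is further along than C3-C9. The two dienes with groups bound through carbon remain. C5-C6 stands at 48% of its change in bond order at the transition state of the methyl member, and C3-C9 stands at 26% of its change in bond order. At the transition state of the methyl member, C3-C9 is less advanced than C5-C6. C5-C6 stands at 49% of its change in bond order at the transition state of the ethyl member, and C3-C9 stands at 25% of its change in bond order. At the transition state of the ethyl member, C3-C9 is less advanced than C5-C6.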